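`CS(=O)(=O)[C:6]([CH:4]=[CH2:5])=[CH2:7].c1cc(C[CH:8]=[O:9])co1`

The methylsulfonyl group sits on C6, the inner diene carbon that is bonded to both C4 and C7, while C5 and C7 are plain methylene ends. The aldehyde carbon C8 carries one hydrogen and a methylene link to a furan ring, and it is doubly bonded to O9. The step as drawn is `CS(=O)(=O)[C:6]([CH:4]=[CH2:5])=[CH2:7].c1cc(C[CH:8]=[O:9])co1>>CS(=O)(=O)[C:6]1=[CH:4][CH2:5][C@H:8](Cc2ccoc2)[O:9][CH2:7]1`. The step drawn here, read from left to right, is a hetero-Diels-Alder reaction of a diene with a heterodienophile. C5-C8 forms and C7-O9 forms, so a six-membered ring closes. C4-C6 rises to a double bond, C5-C4 drops to a single bond, C6-C7 drops to a single bond and C8-O9 drops to a single bond.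

How high should the climb be? The forecaster reasoned that the sulfonyl group draws electron density out of the diene and would make it a poor nucleophile. The simple aliphatic aldehyde was expected to be only a moderately good electrophile toward carbon. With no Lewis acid, such a pair should face a barrier above that of a comparable all-carbon cycloaddition.

The forecaster also weighed the energy of the whole change. It reasoned that two pi bonds would be traded for two sigma bonds. The strong carbon-oxygen double bond should be only partly repaid by the new carbon-oxygen single bond. Ring closure from an aldehyde was therefore expected to release less energy than the all-carbon version, though some release should remain.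

An energy needs a convention before it can be quoted: the setting, unless another is named: electronic energy, ωB97M-V/def2-TZVP//B3LYP-D3(BJ)/def2-SVP, the gas phase, with a barrier measured from the separated molecules. For this saddle point the calculation arrives at an 18.9 kcal/mol barrier at ωB97M-V/def2-TZVP//B3LYP-D3(BJ)/def2-SVP in the gas phase, in electronic energy, above the separated molecules. The blind forecast of 24.0 kcal/mol for the barrier in electronic energy above the separated molecules at ωB97M-V/def2-TZVP//B3LYP-D3(BJ)/def2-SVP in the gas phase turned out 5.1 kcal/mol too high.

The same structures can be passed to other functionals and basis sets. Keeping the structures of the saddle point and of the minima on both sides as B3LYP-D3(BJ)/def2-SVP gave them, the barrier in electronic energy above the separated molecules in the gas phase is 11.3 kcal/mol at B3LYP-D3(BJ)/def2-SVP, 14.7 kcal/mol at M06-2X/6-31G(d), 14.3 kcal/mol at PBE0-D3(BJ)/def2-TZVP, 15.2 kcal/mol at ωB97X-D/def2-SVP and 18.9 kcal/mol at ωB97M-V/def2-TZVP. Each alternative can also be read as a shift from the level that supplied the geometries. With B3LYP-D3(BJ)/def2-SVP as the reference, M06-2X/6-31G(d)//B3LYP-D3(BJ)/def2-SVP gives a barrier, counted from the separated molecules, that is 3.4 kcal/mol higher, in electronic energy in the gas phase. In the same way, with B3LYP-D3(BJ)/def2-SVP as the reference, PBE0-D3(BJ)/def2-TZVP//B3LYP-D3(BJ)/def2-SVP gives a barrier, counted from the separated molecules, that is 3.0 kcal/mol higher, in electronic energy in the gas phase. Likewise, with B3LYP-D3(BJ)/def2-SVP as the reference, ωB97X-D/def2-SVP//B3LYP-D3(BJ)/def2-SVP gives a barrier, counted from the separated molecules, that is 3.9 kcal/mol higher, in electronic energy in the gas phase.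

What remains is where the step leads. The path ends at a -21.3 kcal/mol reaction energy at ωB97M-V/def2-TZVP//B3LYP-D3(BJ)/def2-SVP in the gas phase, in electronic energy, between the minima at the two ends of the path. The geometry level gives a -17.4 kcal/mol reaction energy at B3LYP-D3(BJ)/def2-SVP in the gas phase, in electronic energy, between the minima at the two ends of the path. The separate molecules give a -30.2 kcal/mol reaction energy at ωB97M-V/def2-TZVP//B3LYP-D3(BJ)/def2-SVP in the gas phase, in electronic energy, between the separate, relaxed molecules of the two sides. The blind forecast of -16.0 kcal/mol for the reaction energy in electronic energy between the separate, relaxed molecules of the two sides at ωB97M-V/def2-TZVP//B3LYP-D3(BJ)/def2-SVP in the gas phase turned out 14.2 kcal/mol too high.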